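How high is the barrier for this step, and what does the structure look like at its top? I write the step down. `CN(C)C(=O)[C:6]1=[CH:4][C@@H:8](C)[O:5]1>>CN(C)C(=O)[C:6](/[CH:4]=[CH:8]/C)=[O:5]`

The step drawn here, read from left to right, is a four-electron ring opening of a 2H-oxete.

I read the left side atom by atom. The ring has four atoms: O5, C6, C4 and C8. C6 and C4 share the double bond. C6 carries the dimethylamide group. C8 carries a methyl group and one hydrogen. O5 links C6 and C8.

Now the right side. The ring is gone and I see an open chain. C6 carries the dimethylamide group still, and O5 sits on C6 alone. O5-C8 breaks. O5-C6 rises to a double bond. C6-C4 drops to a single bond. C4-C8 rises to a double bond.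

I have my questions. How long is O5-C8 at the top of the path? How far have O5-C6, C4-C8 and C6-C4 moved by then? Which end of the breaking bond takes up electrons?

I fix my terms. Charges are IAO charges and bond orders are Wiberg bond orders in the IAO basis, at B3LYP-D3(BJ)/def2-SVP.

I take the ring as optimised: it has O5-C8 measuring 1.48 Å at the reactant end of the path. Now the breaking bond: the optimised saddle structure has O5-C8 measuring 1.97 Å at the transition state, with an O5-C8 bond order of 0.51. O5-C8 has covered 46% of the way to its product bond order.

What of the bonds around it? The same structure shows an O5-C6 bond order of 1.31, a C4-C8 bond order of 1.23 and a C6-C4 bond order of 1.51.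

Where does that structure lie between the two ends? The transition state is central. Do the bonds change in one go or in parts? Along the path the bonds change in one stage.

Now the electrons at the two ends of the breaking bond. The calculation places -0.39 e on O5 at the reactant end of the path and -0.45 e on O5 at the transition state. For the other end, I find 0.12 e on C8 at the reactant end of the path and 0.11 e on C8 at the transition state.

Now the cost. The level is ωB97M-V/def2-TZVP//B3LYP-D3(BJ)/def2-SVP in the gas phase and the energies are given in enthalpy, unless something else is named; a barrier is counted from the minimum at the reactant end of the path. The climb comes out as a barrier in enthalpy above the minimum at the reactant end of the path at ωB97M-V/def2-TZVP//B3LYP-D3(BJ)/def2-SVP in the gas phase that comes to 23.6 kcal/mol.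

Where does the step end? It closes with a reaction energy of -24.4 kcal/mol in enthalpy between the minima at the two ends of the path at ωB97M-V/def2-TZVP//B3LYP-D3(BJ)/def2-SVP in the gas phase.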